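Look first at what hangs on the two ends of the chain. The step as drawn is `C=C/[CH:3]=[CH:8]\[CH:1]=[CH:6]/[CH2:7]C(=O)OCC>>C=C[CH2:3]/[CH:8]=[CH:1]\[CH:6]=[CH:7]\C(=O)OCC`. C7 is a saturated carbon that carries the ester group and the hydrogen H7, and it is joined to C6. At the far end of the conjugated run stands C3, which carries a vinyl group and is joined to C8. Comparing the two sides, H7-C7 breaks and H7-C3 forms. C7-C6 and C1-C8 each rise to a double bond, while C6-C1 and C8-C3 each drop to a single bond.

As drawn, from left to right, this step is a [1,5]-sigmatropic hydrogen shift.

From the structures one would expect the ester group to stabilize partial negative or radical character on C7 and to weaken the breaking bond. The vinyl group on C3 should also delocalize the transition state. The forecaster reasoned that these two groups should bring the barrier below that of a bare pentadiene. For the balance of the step, the forecaster pictured a conjugated triene on the left with its ester group isolated. It reasoned that the product should give up one link of the triene and leave the vinyl group isolated, but that it should gain conjugation of the diene with the ester carbonyl. The forecaster judged that gain to outweigh the lost link and the cost of a cis double bond in the product. The step should then release energy on balance.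

For the numbers, unless something else is named, an energy here is an electronic energy at ωB97M-V/def2-TZVP on geometries from B3LYP-D3(BJ)/def2-SVP in the gas phase, and a barrier is counted from the reactant at its lowest located minimum. Now the climb itself. The calculation gives a barrier of 39.2 kcal/mol in electronic energy above the reactant at its lowest located minimum at ωB97M-V/def2-TZVP//B3LYP-D3(BJ)/def2-SVP in the gas phase. The blind forecast of 31.0 kcal/mol for the barrier in electronic energy above the reactant at its lowest located minimum at ωB97M-V/def2-TZVP//B3LYP-D3(BJ)/def2-SVP in the gas phase came out 8.2 kcal/mol too low.

One step on from that bare number stands a barrier of 35.7 kcal/mol in electronic energy with zero-point energy above the reactant at its lowest located minimum at ωB97M-V/def2-TZVP//B3LYP-D3(BJ)/def2-SVP in the gas phase. The enthalpy of activation is the heat content of the saddle point minus that of the reactant, with vibrational and thermal motion included at a given temperature. For that quantity the calculation has a barrier of 35.1 kcal/mol in enthalpy above the reactant at its lowest located minimum at ωB97M-V/def2-TZVP//B3LYP-D3(BJ)/def2-SVP in the gas phase. The next entry along the way is a barrier of 37.3 kcal/mol in free energy (harmonic, 1 atm) above the reactant at its lowest located minimum at ωB97M-V/def2-TZVP//B3LYP-D3(BJ)/def2-SVP in the gas phase. A change of standard state brings a barrier of 37.3 kcal/mol in free energy (harmonic, 1 M) above the reactant at its lowest located minimum at ωB97M-V/def2-TZVP//B3LYP-D3(BJ)/def2-SVP in the gas phase. Handling the low modes apart gives a barrier of 36.7 kcal/mol in free energy (low modes after Grimme, 1 atm) above the reactant at its lowest located minimum at ωB97M-V/def2-TZVP//B3LYP-D3(BJ)/def2-SVP in the gas phase. With the standard state changed once again, the figure is a barrier of 36.7 kcal/mol in free energy (low modes after Grimme, 1 M) above the reactant at its lowest located minimum at ωB97M-V/def2-TZVP//B3LYP-D3(BJ)/def2-SVP in the gas phase.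

Now to where the step leads. The path ends on a reaction energy in electronic energy between the minima at the two ends of the path at B3LYP-D3(BJ)/def2-SVP in the gas phase that comes to -1.7 kcal/mol. Beside it stands a reaction energy in electronic energy between the minima at the two ends of the path at ωB97M-V/def2-TZVP//B3LYP-D3(BJ)/def2-SVP in the gas phase that comes to -2.5 kcal/mol. The last figure is a reaction energy in electronic energy between the separate, relaxed molecules of the two sides at ωB97M-V/def2-TZVP//B3LYP-D3(BJ)/def2-SVP in the gas phase that comes to 0.6 kcal/mol. The blind forecast of -4.0 kcal/mol for the reaction energy in electronic energy between the separate, relaxed molecules of the two sides at ωB97M-V/def2-TZVP//B3LYP-D3(BJ)/def2-SVP in the gas phase came out 4.6 kcal/mol too low.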